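In `[BH3-:5][NH3+:9].C[C:8](CC(F)(F)F)=[O:1]>>[BH2:5][NH2:9].C[C@H:8](CC(F)(F)F)[OH:1]` two bonds have to be made, H9-O1 and H5-C8, and two have to be broken, H9-N9 and B5-H5. The step drawn here, read from left to right, is a transfer of two hydrogens from an amine borane to a carbonyl group. The amine borane `[BH3-:5][NH3+:9]` is a single boron-nitrogen unit, with B5 joined to N9, a formal negative charge on B5 and a formal positive charge on N9. B5 carries three hydrogens, H5 among them, and N9 carries three hydrogens, H9 among them. The carbonyl partner `C[C:8](=[O:1])CC(F)(F)F` is a ketone with a chain of four carbons. Its carbonyl carbon C8 is double-bonded to O1 and bears two carbon groups: a methyl group and a methylene group that carries a trifluoromethyl group. The trifluoromethyl carbon lies two bonds from C8, and the three fluorines take part in none of the bond changes. As drawn, neither C8 nor O1 carries a hydrogen at the start. Each named hydrogen changes partner: H5 passes from B5 to C8, and H9 passes from N9 to O1. The C8-O1 bond drops to a single bond. The alcohol `C[C@@H:8]([OH:1])CC(F)(F)F` has a new hydroxyl group at O1 and a new stereocentre at C8, which now bears four different groups. In the second product `[BH2:5][NH2:9]`, B5 and N9 each bear two hydrogens and are neutral as drawn, and the line between them is a single one on both sides of the arrow. On geometries from B3LYP-D3(BJ)/def2-SVP throughout: electronic energies in the gas phase, with barriers from the complex of the two partners. The two molecules first bind to a complex that lies 11.3 kcal/mol below them at M06-2X/def2-TZVP; from the separated molecules the saddle point stands at 2.6 kcal/mol: the barriers here count from the complex, where the climb starts. This step's barrier reads 13.9 kcal/mol at M06-2X/def2-TZVP and 16.1 kcal/mol at ωB97M-V/def2-TZVP, a move by +2.2 kcal/mol. Eight of ten of the 155 steps of its class computed alike show a move between +1.7 kcal/mol and +2.9 kcal/mol, with a median of +2.3 kcal/mol: this step lies inside that span. What to allow for on a next step of this class computed alike: 0.6 kcal/mol around the barrier at M06-2X/def2-TZVP with the class's median added, as in eight of ten or more of these steps. On this step itself 13.9 kcal/mol with the median added gives 16.2 kcal/mol, 0.1 kcal/mol from the 16.1 kcal/mol at ωB97M-V/def2-TZVP: within that allowance; with nothing added the two barriers lie 2.2 kcal/mol apart; this step is one of the 155 steps counted.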